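`CC(=O)[N-:5][N+:9](C)=[CH2:3].c1csc([C:7]#[CH:1])c1>>CC(=O)[N:5]1[N:9](C)[CH2:3][CH:1]=[C:7]1c1cccs1`

`CC(=O)[N-:5][N+:9](C)=[CH2:3].C[C:7]#[CH:1]>>CC(=O)[N:5]1[N:9](C)[CH2:3][CH:1]=[C:7]1C`

The two reactions shown share their class: either one, taken from left to right as drawn, is a 1,3-dipolar cycloaddition of an azomethine imine to an alkyne.

The single change between the two structures is the group on C7: a 2-thienyl ring, bonded through the ring carbon beside sulfur, in the 2-thienyl member, and a methyl group in the methyl member. On the left-hand side of each reaction stand two separate molecules. One is the azomethine imine, identical in both members: N5 carries the acetyl group and a formal negative charge, N9 carries a methyl group and a formal positive charge, and C3 is the methylene end, double-bonded to N9. The other is the alkyne, with hydrogen on its terminal carbon C1 and the varied group on C7. On the right-hand side stands one molecule, with a five-membered ring and no formal charges. In both members the right-hand side has two bonds that the left-hand side lacks: C3-C1 and N5-C7. No bond is gone entirely: C3-N9 drops to a single bond, and C1-C7 drops from a triple to a double bond. The varied group sits directly on C7 on both sides: on an alkyne carbon on the left, and on a ring carbon joined to N5 and C1 on the right, in each case on an atom whose bonds change.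

The reaction energies compared come from the single level B3LYP-D3(BJ)/def2-SVP, for the gas phase; which member has the lower, that is the more negative, reaction energy is said only for differences above 1.0 kcal/mol; the same structures, optimised at B3LYP-D3(BJ)/def2-SVP, are used for both kinds of energy, and the harmonic frequencies come from that level; both reaction energies are defined alike: the difference between the separate, relaxed molecules of the two sides, with the left-hand side subtracted; each free energy is that of ideal gases at 1 atm and 298.15 K; both reactions join two molecules into one; the entropy lost with the free motion of two molecules enters only the free energy, with a plus sign.

For the reaction energy in electronic energy the calculation returns -62.0 kcal/mol for the 2-thienyl member and -64.1 kcal/mol for the methyl member: a difference of 2.1 kcal/mol, and the methyl member lies lower.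

Taken in free energy, the reaction energy is -43.9 kcal/mol in the 2-thienyl member's case and -46.7 kcal/mol in the methyl member's; the methyl member's reaction energy is the lower of the two, by 2.8 kcal/mol.

On paper, the methyl member's reaction forwards and the 2-thienyl member's backwards add up to an exchange, whose energy is the methyl member's reaction energy less the 2-thienyl member's.

The 2-thienyl member's reaction energy shifts by +18.1 kcal/mol between electronic energy and free energy; the methyl member's shifts by +17.4 kcal/mol: the difference goes from -2.1 kcal/mol to -2.8 kcal/mol, a change of 0.7 kcal/mol.

The count for this class covers 79 pairs built from 92 reactions: by size, reaction energies shift by 17.6 kcal/mol in the median and differences change by 0.7 kcal/mol; eight in ten differences change by no more than 1.1 kcal/mol; of 55 pairs with a lower member in electronic energy, that member is still the lower in free energy in 54, the other one in none, and the call is too close in 1; this pair was itself counted.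

For one more pair from the class, carry the difference in electronic energy over unchanged; eight times out of ten the difference in free energy lies within 1.1 kcal/mol of that; of the 55 ranked pairs the ranking survives in 54; one reaction energy alone shifts by 17.6 kcal/mol in the median, at least double the 0.7 kcal/mol of a difference; what is measured is the change of the kind of energy, not the error of the harmonic treatment.

In this pair the difference changes by 0.7 kcal/mol, within the rule's 1.1 kcal/mol; in electronic energy as in free energy, the lower reaction energy belongs to the methyl member.

How often such an estimate holds was counted on some computed cases of the class; for further cases it may hold less often.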